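The bonds to be broken in `N#Cc1cccc([C@H]2C[C@H:1]3[CH:6]=[CH:2][C@@H:3]2[C:9](=O)[O:4]3)c1>>O=[C:9]=[O:4].N#Cc1cccc([C@H]2C[CH:1]=[CH:6][CH:2]=[CH:3]2)c1` are C3-C9 and C1-O4. The step drawn here, read from left to right, is a retro-Diels-Alder loss of carbon dioxide from the bicyclic adduct of a 2-pyrone and an alkene.

The reactant `N#Cc1cccc([C@H]2C[C@H:1]3[CH:6]=[CH:2][C@@H:3]2[C:9](=O)[O:4]3)c1` is a bicyclic molecule with C1 and C3 as its two bridgehead carbons. Three bridges join them. The first consists of C6 and C2, drawn with a double bond between them. The second is the ester bridge, in which C3 is bonded to the carbonyl carbon C9 and C1 to the ring oxygen O4. The third is a saturated two-carbon bridge: C1 is bonded to a methylene group, and C3 is bonded to a methine carbon that bears a phenyl ring with a cyano group in the meta position.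

On the product side stand two molecules. One is `O=[C:9]=[O:4]`, carbon dioxide, built from C9, O4 and the carbonyl oxygen of the reactant. The other, `N#Cc1cccc([C@@H]2C=CC=CC2)c1`, is a six-membered carbocycle with two double bonds, and its cyano-substituted phenyl ring sits on a saturated ring carbon next to a methylene group.

No new pair of atoms is bonded on the product side; what is new there are double bonds between atoms already joined. C3-C2 rises to a double bond, and C6-C1 rises to a double bond. C2-C6 drops to a single bond. O4-C9 rises to a double bond. Each of C1, C2, C3 and C6 carries one hydrogen, and C9 carries none.

Both levels are run on one set of geometries, from B3LYP-D3(BJ)/def2-SVP; all energies are electronic energies in the gas phase; reaction energies are differences between the separate, relaxed molecules of the two sides. For this step the calculation gives a reaction energy of -3.9 kcal/mol at B3LYP-D3(BJ)/def2-SVP and of -9.9 kcal/mol at B3LYP-D3(BJ)/def2-TZVP; the shift is -6.0 kcal/mol. In this class, with 384 steps counted, the same change of level shifts the reaction energy by -6.7 kcal/mol in the median, by -7.5 kcal/mol to -6.2 kcal/mol in eight of ten; this step is among those counted and lies over that span. Given a further step of the class, take 6.7 kcal/mol off its reaction energy at B3LYP-D3(BJ)/def2-SVP to estimate the one at B3LYP-D3(BJ)/def2-TZVP, with a margin of 0.8 kcal/mol, that span's farthest reach from its median; the margin is on the shift between the two levels alone, not on how accurate either level is. On this step: -3.9 kcal/mol less 6.7 kcal/mol gives -10.6 kcal/mol; at B3LYP-D3(BJ)/def2-TZVP the calculation gives -9.9 kcal/mol, a gap of 0.7 kcal/mol, inside the margin; a step beyond the span's end nearer the median can still lie inside the margin, which is the span's longer side.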